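`COC(=O)O[C:9]1=[C:6](C)[CH2:1]S[CH2:5]1>>COC(=O)O[c:9]1[c:6](C)[cH:1]s[cH:5]1.[H][H]`

`CCC[C:9]1=[C:6](C)[CH2:1]S[CH2:5]1>>CCC[c:9]1[c:6](C)[cH:1]s[cH:5]1.[H][H]`

Read from left to right, both reactions drawn here are of one class: each is a loss of dihydrogen from a five-membered ring (a 1,4-elimination across the ring).

Common to the methoxycarbonyloxy member and the propyl member is the ring: four carbons and one sulfur, with the sulfur bonded to the methylene carbons C1 and C5, and a double bond between C6 and C9, the remaining ring carbons. C1 is joined to C6, C5 is joined to C9, and C6 carries a methyl group in both reactants. The H1-C1 bond breaks at one methylene carbon, the C5-H5 bond breaks at the other, and the departing hydrogens join in the new H1-H5 bond. Within the ring, C1-C6 and C9-C5 gain double-bond character, and C6-C9 drops to a single bond. The one group that differs stands on C9. In the methoxycarbonyloxy member, C9 bears an oxygen leading to a carbonyl carbon with a methoxy group; in the propyl member, C9 bears a straight chain of three carbons. C9 takes part in none of the bonds that form or break as drawn; it stands next to C5, the carbon that carries H5. Each reaction gives dihydrogen and a thiophene with the methyl group on C6 and the varied group on C9.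

Either member's barrier starts from the reactant at its lowest located minimum; each structure is the one optimised in the gas phase, with the solvent model added by a single-point calculation; gaps of 1.0 kcal/mol or less are left uncalled; the numbers compared are electronic energies at B3LYP-D3(BJ)/def2-SVP. The barriers in the gas phase are 61.9 kcal/mol for the methoxycarbonyloxy member and 60.5 kcal/mol for the propyl member; the gap is 1.4 kcal/mol, and the lower barrier is the propyl member's. In a conductor-like polarizable continuum model of toluene the barrier is 62.4 kcal/mol for the methoxycarbonyloxy member and 60.7 kcal/mol for the propyl member; the gap is 1.7 kcal/mol, and the lower barrier is the propyl member's. Set against the gas phase, the conductor-like model of toluene moves the methoxycarbonyloxy member's barrier by +0.5 kcal/mol and the propyl member's by +0.2 kcal/mol; the propyl member's barrier less the methoxycarbonyloxy member's makes a gap of -1.4 kcal/mol before the change and of -1.7 kcal/mol after, a move of 0.3 kcal/mol. Across 245 counted pairs of 213 reactions in this class, a single barrier moves by a median of 0.3 kcal/mol, the gap of a pair by a median of 0.1 kcal/mol, signs left aside; eight of ten gaps stay within 0.1 kcal/mol; where the gap is called in the gas phase, in 72 pairs, the order holds in the conductor-like model of toluene in 64, turns in none and is too close to call in 8; this pair is among those counted. With a further pair of the class in view, what the gap is in the gas phase serves as the estimate in the conductor-like model of toluene, and eight of ten stay within 0.1 kcal/mol of that; the barriers themselves move at least twice as far: 0.3 kcal/mol in the median against 0.1 kcal/mol; these numbers leave aside how near the continuum model comes to the truth. Worked on this pair: a move of 0.3 kcal/mol, beyond the allowance of 0.1 kcal/mol; the order of the two holds, with the propyl member the lower in the gas phase as in the conductor-like model of toluene.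

How often such an estimate holds was counted on some computed cases of the class; for further cases it may hold less often.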